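`Clc1cccc(/[N:2]=[CH:7]/[O:6][c:1]2ccccc2)c1`

A phenyl ring sits on oxygen O6 through its ring carbon C1, a meta-chlorophenyl ring sits on nitrogen N2, and the carbon C7, which bears one hydrogen, stands between O6 and N2 in `Clc1cccc(/[N:2]=[CH:7]/[O:6][c:1]2ccccc2)c1>>Clc1cccc([N:2]([CH:7]=[O:6])[c:1]2ccccc2)c1`. The step drawn here, read from left to right, is a Chapman rearrangement.

The molecule on the left is an imidate. C7 has a double bond to N2 and a single bond to O6, and O6 links C7 to C1. N2 has two neighbours on this side: C7 and the ring carbon of the chlorinated ring. The chlorine stands meta to that ring carbon. C1 is a ring carbon with two ring neighbours of its own, and O6 is its one neighbour outside the ring.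

The molecule on the right is a formamide. N2 now has three carbon neighbours, C7, C1 and the ring carbon of the chlorinated ring, and it carries no hydrogen. O6 has C7 as its sole neighbour and forms the carbonyl oxygen. C1 now has N2 as its neighbour outside the ring.

The new bond on the product side is C1-N2, and the bond that is gone is C1-O6: C1 passes from O6 to N2, two atoms that share C7 as a neighbour. O6-C7 rises to a double bond, and C7-N2 drops to a single bond. Neither molecule carries a formal charge, and the two are isomers.

The two levels differ in how the energy is computed, not in the structures: the geometries are those of B3LYP-D3(BJ)/def2-SVP; reaction energies are differences between the reactant and the product, each at its lowest located minimum; the energies are electronic, in the gas phase. The reaction energy of this step is -16.1 kcal/mol at M06-2X/def2-TZVP, -17.5 kcal/mol at ωB97M-V/def2-TZVP: a shift of -1.4 kcal/mol. In this class, with 151 steps counted, the median shift is -1.2 kcal/mol and eight of ten fall between -1.7 kcal/mol and -0.7 kcal/mol; this step, one of those counted, lies inside that span. With a further step of this class in hand, the estimate of the reaction energy at ωB97M-V/def2-TZVP is the value at M06-2X/def2-TZVP less 1.2 kcal/mol, give or take 0.5 kcal/mol, that span's farthest reach from its median; that margin is on the change of level alone. On this step: -16.1 kcal/mol less 1.2 kcal/mol gives -17.3 kcal/mol, against -17.5 kcal/mol at ωB97M-V/def2-TZVP; the difference, 0.2 kcal/mol, is inside the margin.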